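`CC(C)[N:5]([C:3](C)=[O:8])[SiH3:2]`

Si2-O8 has to form and Si2-N5 has to break: `CC(C)[N:5]([C:3](C)=[O:8])[SiH3:2]>>CC(C)/[N:5]=[C:3](\C)[O:8][SiH3:2]`.

The step drawn here, read from left to right, is a 1,3-shift of a silyl group from nitrogen to oxygen.

On the left stands an amide, an acetamide in which N5 carries three partners: the carbonyl carbon C3, an isopropyl group and the silyl group at Si2. C3 bears a methyl group and a double bond to O8, and O8 has no other partner. On the right stands a silyl imidate, a neutral molecule like the amide. Si2-O8 is the new bond, and O8 now has two partners, C3 and Si2. Si2-N5 is gone, which leaves N5 with C3 and the isopropyl group. N5-C3 rises to a double bond. C3-O8 drops to a single bond. The methyl group on C3 and the isopropyl group on N5 now flank the new double bond.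

By reaction energy is meant the difference between the reactant and the product, each at its lowest located minimum; the comparison is of electronic energies in the gas phase; both levels are run on one set of geometries, from B3LYP-D3(BJ)/def2-SVP.

The reaction energy of this step is 1.7 kcal/mol at M06-2X/def2-TZVP, 2.5 kcal/mol at ωB97M-V/def2-TZVP: a shift of +0.8 kcal/mol.

Within the class, over 198 counted steps, the median shift is +0.9 kcal/mol, with eight of ten between +0.5 kcal/mol and +1.4 kcal/mol; among those counted, this step lies inside that span.

For a further step in this class, its reaction energy at M06-2X/def2-TZVP plus 0.9 kcal/mol stands for the one at ωB97M-V/def2-TZVP, allowing 0.5 kcal/mol (how far the span above reaches from its median); the margin tells how well the one level can stand in for the other in this class, not how accurate either is.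

On this step: 1.7 kcal/mol plus 0.9 kcal/mol gives 2.6 kcal/mol; the calculation at ωB97M-V/def2-TZVP has 2.5 kcal/mol; the difference, 0.1 kcal/mol, is inside the margin.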